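Two bonds have to break in `O=[S@:6]1[CH2:1][C:2](Cl)=[CH:7][CH2:9][O:5]1>>O=[S:6]=[O:5].Cl[C:2](=[CH2:1])[CH:7]=[CH2:9]`: C1-S6 and C9-O5, and no bond has to be made between atoms that are unbonded on the left. The step drawn here, read from left to right, is a retro-hetero-Diels-Alder loss of sulfur dioxide from a sultine to a diene.

What are you looking at on the left? The reactant `O=[S@:6]1[CH2:1][C:2](Cl)=[CH:7][CH2:9][O:5]1` is a single ring of six atoms: walk round it and you meet S6, C1, C2, C7, C9 and O5, and then S6 again. S6 is a stereocentre, bonded to C1, to O5 and to an oxygen outside the ring, and that outer oxygen is joined to it by a double bond. C1 and C9 are methylene carbons, each with two hydrogens. C1 links S6 to C2, and C9 links C7 to O5. C2 bears the chlorine, C7 bears one hydrogen, and C2-C7 is the double bond of the ring.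

How many bonds change in all? Six: two break, and four change their order. Take the sulfur side. O5 stays on S6, and O5-S6 rises to a double bond, which gives `O=S=O`, with two double bonds at sulfur. Now the carbon side. What is new in the diene `[CH2:9]=[CH:7][C:2](=[CH2:1])Cl`? C1-C2 rises to a double bond, C7-C9 rises to a double bond, and C2-C7 drops to a single bond. C1 and C9 are now methylene ends, and the chlorine is still on C2. The ring is gone, and two open molecules stand on the right.

The geometries come from B3LYP-D3(BJ)/def2-SVP; the barriers, electronic energies in the gas phase, count from the reactant at its lowest located minimum. This step's numbers are for its exo transition state. This step's barrier is 21.1 kcal/mol at B3LYP-D3(BJ)/def2-SVP and 16.7 kcal/mol at B3LYP-D3(BJ)/def2-TZVP: it moves by -4.4 kcal/mol. Its class, 82 steps computed alike, has a median of -4.6 kcal/mol for that change, with eight of ten from -5.3 kcal/mol to -3.2 kcal/mol: this step lies inside that span. Add the class's median to a barrier at B3LYP-D3(BJ)/def2-SVP: in eight of ten or more of these steps the sum lay within 1.4 kcal/mol of the barrier at B3LYP-D3(BJ)/def2-TZVP; on a next step of the class allow for as much. This step's own sum, 16.5 kcal/mol, misses its barrier at B3LYP-D3(BJ)/def2-TZVP by 0.2 kcal/mol: within the allowance; without the median added the miss is 4.4 kcal/mol; this step is itself among the 82 steps counted.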